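`COC(=O)[C:9]#[N+:2][N-:4]C.c1ccc([N:6]=[C:7]=[S:1])cc1`

One molecule carries a methyl ester group on C9, and C9 is drawn with a triple bond to N2. N2 carries a positive formal charge and is bonded to N4, which carries a negative formal charge and a methyl group. In the other molecule, the carbon C7 stands between S1 and N6, and N6 bears a phenyl group. The reaction as drawn is `COC(=O)[C:9]#[N+:2][N-:4]C.c1ccc([N:6]=[C:7]=[S:1])cc1>>COC(=O)[c:9]1[n:2][n:4](C)/[c:7](=[N:6]/c2ccccc2)[s:1]1`.

As drawn, from left to right, this step is a 1,3-dipolar cycloaddition of a nitrile imine to an isothiocyanate.

Two bonds form, C9-S1 and N4-C7, so a ring of five atoms closes: C9, N2, N4, C7 and S1. The ester group stays on C9 and the methyl group on N4, while the phenyl group stays on N6, outside the ring.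

The saddle point and the minima on both sides of this step were optimised at B3LYP-D3(BJ)/def2-SVP, and every other level here is a single point on those geometries. How high does the saddle point lie at the level of its own optimisation? What do the single points give for the same structures? How far does each of them stand from the geometry's own level?

Unless the sentence names something else, read every energy as electronic energy at B3LYP-D3(BJ)/def2-SVP in the gas phase and every barrier as measured from the separated molecules. The calculation gives a barrier of 6.5 kcal/mol at B3LYP-D3(BJ)/def2-SVP in the gas phase, in electronic energy, above the separated molecules. A single point on the same structures yields a barrier of 6.5 kcal/mol at B3LYP-D3(BJ)/6-31G(d)//B3LYP-D3(BJ)/def2-SVP in the gas phase, in electronic energy, above the separated molecules. On those geometries, a further single point yields a barrier of 12.1 kcal/mol at ωB97X-D/6-311+G(d,p)//B3LYP-D3(BJ)/def2-SVP in the gas phase, in electronic energy, above the separated molecules.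

Now the whole step, from the two starting molecules to the closed ring. The optimised minima have a reaction energy of -60.5 kcal/mol at B3LYP-D3(BJ)/def2-SVP in the gas phase, in electronic energy, between the separate, relaxed molecules of the two sides. The first single point yields a reaction energy of -60.8 kcal/mol at B3LYP-D3(BJ)/6-31G(d)//B3LYP-D3(BJ)/def2-SVP in the gas phase, in electronic energy, between the separate, relaxed molecules of the two sides. The second single point yields a reaction energy of -62.5 kcal/mol at ωB97X-D/6-311+G(d,p)//B3LYP-D3(BJ)/def2-SVP in the gas phase, in electronic energy, between the separate, relaxed molecules of the two sides.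

That leaves the distance of each barrier from the geometry's own level, taken in the same order. From B3LYP-D3(BJ)/def2-SVP to B3LYP-D3(BJ)/6-31G(d)//B3LYP-D3(BJ)/def2-SVP the barrier, counted from the separated molecules, moves by 0.0 kcal/mol: the two values count as about the same; both barriers are in electronic energy in the gas phase. For the remaining single point, with B3LYP-D3(BJ)/def2-SVP as the reference, ωB97X-D/6-311+G(d,p)//B3LYP-D3(BJ)/def2-SVP gives a barrier, counted from the separated molecules, that is 5.6 kcal/mol higher, in electronic energy in the gas phase.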